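The bonds to be made and broken can be read off the labels of `CC(C)O[C:2]#[C:6][CH2:7][O:9][CH:5]=[CH2:8]>>CC(C)O[C:2]([CH2:8][CH:5]=[O:9])=[C:6]=[CH2:7]`: C8-C2 has to be made and O9-C7 has to be broken. As drawn, from left to right, this step is a propargyl Claisen-type [3,3]-sigmatropic rearrangement to an allene.

The reactant is an open chain with no ring in it, and its two halves are joined through O9. One half is a vinyl unit: C8, a terminal methylene carbon with two hydrogens, is double-bonded to C5, which bears one hydrogen and is bonded to O9. O9 is an ether oxygen between C5 and C7, and C7 is a methylene carbon with two hydrogens. C7 is bonded to C6, and C6 is triple-bonded to C2. C6 bears nothing beyond its two neighbours in the chain. C2 carries the one substituent among the reacting atoms, an isopropoxy group attached through its own oxygen. The bonds of that group are the same on both sides of the reaction as drawn.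

C8 and C2 stand at the two ends of the chain C8, C5, O9, C7, C6, C2, and the new bond C8-C2 links those ends, while O9-C7, inside the chain, is lost. At the saddle point the reacting atoms form a ring of six atoms. Four further bonds change their order. C5-O9 rises to a double bond, and C8-C5 drops to a single bond. C7-C6 rises to a double bond, and C6-C2 drops to a double bond.

The product holds two new functions: an aldehyde at C5, with O9 as its carbonyl oxygen, and an allene over C2, C6 and C7, with C7 as its methylene end. C8 is now a methylene link between C5 and C2, and C2 bears the isopropoxy group and C8.

Both barriers count from the reactant at its lowest located minimum, at B3LYP-D3(BJ)/def2-SVP, with geometries and harmonic frequencies of that level, as an ideal gas at 298.15 K and 1 atm; in this class one molecule passes through the saddle point. The Gibbs free energy of activation is the electronic barrier plus the changes in zero-point energy and thermal enthalpy, plus the entropy term, which is minus the temperature times the change in entropy. The barrier goes from 25.5 kcal/mol in electronic energy to 24.7 kcal/mol in free energy: by -0.8 kcal/mol. 177 reactions of the class are counted: their median correction is -0.6 kcal/mol, and four of five run from -1.4 kcal/mol to +0.5 kcal/mol; here it lies inside that range. A margin of 1.1 kcal/mol around the electronic barrier less 0.6 kcal/mol took in at least four in five of these reactions: keep it for a further reaction. Here: 25.5 kcal/mol less 0.6 kcal/mol leaves 24.9 kcal/mol, against 24.7 kcal/mol computed: 0.2 kcal/mol apart, inside the margin.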